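The forecaster pictured one motion in which two hydrogens would leave neighbouring carbons of the alkane and land on the two carbons of the alkyne. Partner A is `C[CH:1](C)[CH3:3]`, which bears C1, H1, C3 and H3, and partner B is `C[C:9]#[C:7]C`, which bears C7 and C9. The drawn structures fix what has to change. C1-H1 and C3-H3 break, and H1-C9 and H3-C7 form. C1-C3 rises to a double bond, and C9-C7, drawn as a triple bond in partner B, is drawn as a double bond in the cis product. The products are `[CH2:3]=[C:1](C)C` and `C/[CH:9]=[CH:7]\C`. The reacting atoms form a ring of six atoms at the transition state: C1, H1, C9, C7, H3 and C3. The discussion below is confined to this one step.

The forecaster reasoned that the cost would come from stretching two strong carbon-hydrogen bonds at one moment. It reasoned that polar assistance would be missing, since neither partner carried a heteroatom. The tertiary position at C1 was thought to help slightly. The forecaster judged that a thermal transfer between pure hydrocarbons would be demanding, and it settled on a figure for the barrier on those terms. The forecaster expected a mildly favourable step in which both partners would deform substantially. It concluded that the transition state would therefore sit near the middle of the path. C3-H3 should be stretched beyond its normal length, and H3-C7 should still be longer than a normal bond to an alkene carbon.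

The energies are the natural place to begin the comparison. The level is ωB97M-V/def2-TZVP//B3LYP-D3(BJ)/def2-SVP in the gas phase and the energies are given in electronic energy, unless something else is named; a barrier is counted from the separated molecules. For the step as a whole, the calculation gives a reaction energy of -8.4 kcal/mol in electronic energy between the separate, relaxed molecules of the two sides at ωB97M-V/def2-TZVP//B3LYP-D3(BJ)/def2-SVP in the gas phase. The climb can be divided between the two partners: the 42.8 kcal/mol of electronic energy to distort partner A, the 23.0 kcal/mol of electronic energy to distort partner B and the electronic interaction energy of -23.6 kcal/mol between them add up to the barrier of 42.2 kcal/mol in electronic energy above the separated molecules at B3LYP-D3(BJ)/def2-SVP in the gas phase. The height of the step in the reference convention of this discussion is a 51.6 kcal/mol barrier in electronic energy above the separated molecules at ωB97M-V/def2-TZVP//B3LYP-D3(BJ)/def2-SVP in the gas phase. The blind forecast of 55.0 kcal/mol for the barrier in electronic energy above the separated molecules at ωB97M-V/def2-TZVP//B3LYP-D3(BJ)/def2-SVP in the gas phase lies 3.4 kcal/mol over the calculated value.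

The geometry of the saddle point comes next, and it has a single imaginary frequency of 1472i cm-1. Partner A enters the step with C3-H3 at 1.10 Å at the reactant end of the path, and the optimised structure has C3-H3 at 1.30 Å at the transition state. The forecast of 1.35 Å for C3-H3 is 0.05 Å longer than the calculated value and counts as a hit. On the receiving carbon C7, the path ends with H3-C7 at 1.10 Å at the product end of the path, and the saddle point has H3-C7 at 1.46 Å at the transition state. The forecast of 1.45 Å for H3-C7 is 0.01 Å shorter than the calculated value and counts as a hit. For the other hydrogen, H1, the optimised structure has C1-H1 at 1.36 Å and H1-C9 at 1.35 Å.

Bond orders describe the same structure in a second way. The bond orders are of Wiberg's kind, in the IAO basis and the charges are IAO charges, at B3LYP-D3(BJ)/def2-SVP. The two bonds to H1 appear as C1-H1 with a bond order of 0.46 at the transition state and H1-C9 with a bond order of 0.46. The two bonds to H3 appear as C3-H3 with a bond order of 0.57 and H3-C7 with a bond order of 0.37. The carbon frameworks show C1-C3 with a bond order of 1.26 and C9-C7 with a bond order of 2.25. Between the partners, partner A has given up 0.13 e of charge at the transition state, and partner B has taken up 0.13 e of charge at the transition state. Along the path the bonds change in one stage. As for the hydrogen H1, C1-H1 has covered 50% of the way to its product bond order at the transition state, and H1-C9 has covered 49% of the way to its product bond order. At H3, C3-H3 has covered 41% of the way to its product bond order, and H3-C7 has covered 39% of the way to its product bond order. On average the four forming and breaking bonds stand at 45% of their change in bond order. The blind forecast that the transition state would be central holds: this is a central transition state.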